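Start with the groups on the reacting atoms of `COC(=O)[c:5]1c(=O)o[cH:8][cH:3][cH:2]1` and `C[C:1](CO)=[CH2:7]`. In the pyrone, C5 carries the methyl ester and is bonded to the lactone carbonyl carbon, while C8 carries one hydrogen and is bonded to the ring oxygen. In the alkene, C1 carries a methyl group and a hydroxymethyl group, and C7 is a methylene end with two hydrogens. The product is `COC(=O)[C@:5]12C(=O)O[C@H:8]([CH:3]=[CH:2]1)[CH2:7][C@:1]2(C)CO`. As drawn, from left to right, this step is a Diels-Alder reaction of a 2-pyrone with an alkene.

Which bonds are new on the product side? There are two, C5-C1 and C8-C7. You can see that C5 and C8 lie across the pyrone ring from each other, and each takes one end of the alkene: C5 bonds to C1, the carbon with the two substituents, and C8 bonds to the methylene carbon C7. Is any bond gone? None is drawn as broken; what you follow instead is bond order. C1-C7 drops to a single bond. Write the pyrone ring with alternating bonds, and you see that C5-C2 and C3-C8 each drop to a single bond, while C2-C3 rises to a double bond.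

What surrounds C5 in the product? It has four carbon neighbours: the ester carbon, the lactone carbonyl carbon, C2 and C1. C1 also has four: C5, C7, the methyl carbon and the hydroxymethyl carbon. And the frame as a whole? C5 and C8 are joined by three bridges of two atoms each: the lactone carbonyl carbon with the ring oxygen, C2 with C3, and C1 with C7.

The comparison is of electronic energies in the gas phase; by reaction energy is meant the difference between the separate, relaxed molecules of the two sides; both levels are run on one set of geometries, from B3LYP-D3(BJ)/def2-SVP. This step's reaction energy reads -25.9 kcal/mol at B3LYP-D3(BJ)/def2-SVP and -16.9 kcal/mol at B3LYP-D3(BJ)/def2-TZVP; the shift is +9.0 kcal/mol. Over 317 counted steps of this class, the median shift is +7.0 kcal/mol, with eight of ten between +6.2 kcal/mol and +8.4 kcal/mol; this step, one of those counted, lies over that span. With a further step of this class in hand, the class's rule gives its reaction energy at B3LYP-D3(BJ)/def2-TZVP as the one at B3LYP-D3(BJ)/def2-SVP plus 7.0 kcal/mol, usually to within 1.4 kcal/mol, as far as that span reaches from the median; what the margin covers is the shift's spread among the counted steps, not the error of either level. Applied to this step, the rule turns -25.9 kcal/mol into -18.9 kcal/mol (plus 7.0 kcal/mol); the value computed at B3LYP-D3(BJ)/def2-TZVP is -16.9 kcal/mol, 2.0 kcal/mol away, outside the margin.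

How often such an estimate holds was counted on some computed cases of the class; for further cases it may hold less often.

With the geometries unchanged, a better level, ωB97M-V/def2-TZVP, gives this step a reaction energy of -30.7 kcal/mol.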